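`COC(=O)C[C@:4]12[N:6]=[N:1][C@H:2]([N:3]=[N:7]1)[CH:5]=[C:11]2C`

The bridgehead C4 carries a methylene group that leads to a methyl ester, and its neighbour C11 on the alkene bridge carries a methyl group, while the other bridgehead, C2, and its neighbour C5 each carry hydrogen. The step is drawn as `COC(=O)C[C@:4]12[N:6]=[N:1][C@H:2]([N:3]=[N:7]1)[CH:5]=[C:11]2C>>COC(=O)C[c:4]1[n:6][n:1][cH:2][cH:5][c:11]1C.[N:3]#[N:7]`. The step drawn here, read from left to right, is a retro-Diels-Alder loss of dinitrogen from the bicyclic adduct of an azine and an alkyne. Three two-atom bridges span C4 and C2: the azo unit N6 and N1, the azo unit N7 and N3, and the alkene unit C11 and C5. Two bonds break, C4-N7 and N3-C2; N3 and N7 leave as dinitrogen, and C4, N6, N1, C2, C5 and C11 remain as a six-membered ring.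

From these structures one would expect loss of so stable a small molecule to pull the step strongly downhill, and the barrier should stay within easy reach. The forecaster reasoned that so downhill a step should pass through an early transition state. The forecaster reasoned that the more substituted bridgehead C4 should stabilise developing radical character or electron deficiency better than C2. C4-N7 should therefore loosen first and run ahead of N3-C2. That unevenness was expected to stop short of a separable second phase, so the forecaster pictured a single transition state and a descent in one stage.

In the calculation, unless something else is named, barriers are counted from the minimum at the reactant end of the path and given in electronic energy, in the gas phase, at B3LYP-D3(BJ)/def2-SVP. Here by bond order is meant the Wiberg bond order in the IAO basis, by charge the IAO charge. The bonds to look at are C4-N7 and N3-C2. 2% of the way along the stretch of the path in which the bonds change, the electronic energy at B3LYP-D3(BJ)/def2-SVP in the gas phase lies 0.3 kcal/mol above the minimum at the reactant end of the path; C4-N7 measures 1.59 Å (bond order 0.83), N3-C2 measures 1.57 Å (0.85).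

Where does the transition state lie? The transition state lies at 13% of the stretch of the path in which the bonds change. How far has each breaking bond moved at that saddle point? C4-N7 and N3-C2 are about equally far along at the transition state. The blind forecast that the transition state would be early holds: the two breaking bonds have made 21% of their change in bond order at the transition state, on average: by that measure (under 40% early, over 60% late) it is early; where it lies on the way, in per cent of the stretch, is another measure.

Do C4-N7 and N3-C2 change one after the other, or as a pair? The blind forecast that C4-N7 would change before N3-C2 along the path does not hold: along the path N3-C2 and C4-N7 change together. For the first of the two, C4-N7 is half changed at 32% of the stretch of the path in which the bonds change, and for the second, N3-C2 is half changed at 32% of that stretch.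

And what is the shape of the whole path? The blind forecast that the path would run in one stage holds: the path runs in one stage.

Attention then goes to N3 and N7 and their links to C2 and C4: 97% of the way along the stretch of the path in which the bonds change, the electronic energy at B3LYP-D3(BJ)/def2-SVP in the gas phase lies 44.0 kcal/mol below the minimum at the reactant end of the path; C4-N7 measures 2.40 Å (bond order 0.05), N3-C2 measures 2.48 Å (0.05). The point at 97% of that stretch is not the path's end: its energy stands 19.0 kcal/mol above the minimum at the product end of the path. The calculation gives a -63.0 kcal/mol reaction energy between the minima at the two ends of the path, in electronic energy at B3LYP-D3(BJ)/def2-SVP in the gas phase.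

How high is the barrier of this step? A second treatment of the energy yields a 1.9 kcal/mol barrier above the minimum at the reactant end of the path, in electronic energy at ωB97M-V/def2-TZVP//B3LYP-D3(BJ)/def2-SVP in the gas phase. The path itself has a 1.0 kcal/mol barrier above the minimum at the reactant end of the path, in electronic energy at B3LYP-D3(BJ)/def2-SVP in the gas phase. The blind forecast of 21.0 kcal/mol for the barrier in electronic energy above the minimum at the reactant end of the path at B3LYP-D3(BJ)/def2-SVP in the gas phase proved 20.0 kcal/mol too high.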